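Faced with `O(c1c(c(cc(c1)/[CH:8]=[CH:5]/C(=O)NCc1c2ccccc2n(c1C)C)OC)OC)C.[CH:4]1[CH:3]=[CH:1]C[CH:6]=1>>c1([C@H:8]2[C@@H:5]([C@H:1]3[CH:3]=[CH:4][C@@H:6]2C3)C(=O)NCc2c3ccccc3n(C)c2C)cc(OC)c(c(OC)c1)OC`, the forecaster pictured one thermal step with no catalyst to polarise the carbonyl group. As drawn, the step is a Diels-Alder reaction. The forecaster was shown the structures, the changing bonds, the method and the questions, and no number.

The drawing itself gives the layout. C8 carries the trimethoxyphenyl ring and C5 carries the amide carbonyl of the substrate, `n1(C)c2c(cccc2)c(CNC(=O)/[CH:5]=[CH:8]/c2cc(c(c(c2)OC)OC)OC)c1C`. The amide nitrogen bears a methylene group linked to a dimethylated indole. In the cyclopentadiene, `[CH:1]1C[CH:6]=[CH:4][CH:3]=1`, C6 and C1 are the ends of the diene unit, and the ring's methylene group joins them. In the product, `COc1c(OC)cc([C@H:8]2[C@@H:5]([C@H:1]3[CH:3]=[CH:4][C@@H:6]2C3)C(=O)NCc2c3c(cccc3)n(C)c2C)cc1OC`, C8-C6 and C5-C1 are new bonds. There C8-C5, C6-C4 and C3-C1 have dropped to single bonds, and C4-C3 has risen to a double bond. That methylene group forms the one-carbon bridge of the bicyclic product.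

The forecaster judged the alkene to be only modestly activated. It reasoned that an amide would be a weaker acceptor than an ester or a ketone because nitrogen would donate into the carbonyl. The forecaster expected the conjugation of the electron-rich ring with the alkene to be partly lost at the saddle point. It argued that substitution at both alkene carbons would add further cost. The barrier should therefore lie clearly above that of a simple acrylate. The forecaster also reasoned that contact between the diene and the large aromatic groups would be partly lost on climbing, and it thought that some of this contact would be retained. The forecaster concluded with one figure for the barrier.

For the new bonds, the forecaster argued that two influences would oppose each other. It reasoned that the amide alone would make C8 the electrophilic end, with C8-C6 short and C5-C1 long. It reasoned that the aryl group alone would favour early bonding at C5 and would hold the diene back from C8. The forecaster concluded that these effects would nearly cancel, with C5-C1 slightly shorter than C8-C6.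

Behind the energies and coordinates stands a neural network potential, OrbMol v2. The potential approximates ωB97M-V with def2-TZVPD. A small network taught on similar steps at the potential's target DFT level corrected both geometries and energies. The zero is the two partners' complex, in gas-phase electronic energy.

The computation shows a 21.4 kcal/mol barrier. The blind forecast of 24.0 kcal/mol for the barrier proved 2.6 kcal/mol too high. On the product side stands a reaction energy of -18.6 kcal/mol between the minima at either end. The barrier is counted from one arrangement and conformer of the partners, and a lower one is not ruled out.

Now the bonds themselves. GFN2-xTB gave the Wiberg bond orders and the charges. The two new bonds carry a bond order of 0.33 for C8-C6 at the transition state and a bond order of 0.32 for C5-C1. The alkene of the substrate shows a bond order of 1.43 for C8-C5. Around the diene unit the saddle point has a bond order of 1.45 for C6-C4, a bond order of 1.41 for C4-C3 and a bond order of 1.46 for C3-C1. Between the two molecules, the substrate has taken up electron density at the transition state, and the cyclopentadiene has given up electron density at the saddle point.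

The lengths come next. The product carries C8-C6 measuring 1.57 Å at the path's product end and C5-C1 at 1.57 Å at the path's product end. The computed saddle point has a C8-C6 distance of 2.18 Å. The guess of 2.27 Å for C8-C6 was 0.09 Å too long. Its partner bond stands with a C5-C1 distance of 2.22 Å at the saddle. The forecast of 2.22 Å for C5-C1 came out right to the printed digit. The carbonyl group on the alkene lies away from the diene (exo), and the other approach is not told here.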